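A: On both sides of this step the same groups stay on the same ring atoms: `O=C(Nc1ccccc1)[C@@H:1]1[CH2:4][N:2]([CH2:7][CH2:8][N:5]1[C:6](=[O:3])c1cc(c(c(c1)O)O)O)S(=O)(c1ccc(C#N)cc1)=O`

B: The ring runs N2-C4-C1-N5-C8-C7 and closes back to N2. N2 carries a sulfonyl group bearing a cyanophenyl ring, C1 carries a phenyl carboxamide, and N5 carries a trihydroxybenzoyl group through C6.

A: What moves, then?

B: No bond forms or breaks: this is a piperazine ring moving out of its chair. Every ring atom takes part, and the three groups ride along.

A: Where do the numbers come from?

B: The neural network potential OrbMol v2 provided both energies and geometries.

A: What shape does the ring reach?

B: From the chair the ring moves to a boat-like form.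

A: How deep is the pucker along the way?

B: The total pucker of the ring reads 0.56 Å at the transition state, against 0.49 Å in the chair and 0.72 Å in the boat-like form.

A: Does N2 change its geometry?

B: The total of the bond angles around N2 reads 349° at the saddle, against about 345° in the chair and about 350° in the boat-like form.

A: Does the amide at N5-C6 stay flat at the top?

B: The departure from flat about N5-C6 is about 0° in the transition structure.

A: And the energy of the passage?

B: Barriers count from the first minimum, as gas-phase electronic energy. The ring makes a climb of 1.6 kcal/mol to the saddle point. The path started from one starting conformer.

A: Where does the path end?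

B: The second minimum sits 1.8 kcal/mol below the first. The potential aims to copy ωB97M-V in def2-TZVPD.

A: And from that second minimum?

B: The ring faces a barrier of 3.4 kcal/mol for the way back. Other ways out of this chair, and the other chair, were not computed.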